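`Cl[C:5]#[N+:3][O-:9].CO[C:8]1=[CH:6]CCCC1=O>>CO[C@@:8]12C(=O)CCC[C@@H:6]1[O:9][N:3]=[C:5]2Cl`

`Cl[C:5]#[N+:3][O-:9].C[C:8]1=[CH:6]CCCC1=O>>C[C@:8]12C(=O)CCC[C@H:6]1[O:9][N:3]=[C:5]2Cl`

The pair shown is made of two reactions of a single class: from left to right as drawn, a 1,3-dipolar cycloaddition of a nitrile oxide to an alkene each time.

Same in both reactions: the left-hand side pairs the nitrile oxide `[O-:9][N+:3]#[C:5]Cl` with a six-membered ring ketone that has a double bond in the ring, and the right-hand side is a single bicyclic molecule. In the nitrile oxide, C5 bears a chlorine and is triple-bonded to N3; N3 carries a plus charge and is bonded to O9, which carries a minus charge. In the ketone, the ring double bond is C8-C6. C8 is the ring atom next to the carbonyl carbon, and C6 bears a hydrogen.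

Right-hand side, for both: C5-C8 and O9-C6 are the new bonds. They close a five-membered ring of C5, N3, O9, C6 and C8, fused to the six-membered ring along C8-C6. C8-C6 drops to a single bond. C5-N3, triple on the left, is a double bond on the right. The two formal charges are gone. No bond is lost outright as drawn.

The one changed group: the methoxy member has a methoxy group on C8, the methyl member a methyl group. On each side it stands directly on C8, an atom whose bonds change.

The same structures, optimised at B3LYP-D3(BJ)/def2-SVP, are used for both kinds of energy, and the harmonic frequencies come from that level; the level B3LYP-D3(BJ)/def2-SVP and the gas phase are common to the four reaction energies; a reaction energy is, for both members, the difference between the separate, relaxed molecules of the two sides, left-hand side subtracted from right-hand side; lower means more negative or less positive, and a lower member is named only where the two differ by more than 1.0 kcal/mol; the conditions behind a free energy are an ideal gas at 1 atm for each molecule, and 298.15 K; where two molecules become one, the free motion of two is traded for vibration in one, and the entropy so lost puts the reaction energy in free energy above the electronic one.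

In electronic energy, -44.4 kcal/mol is computed as the reaction energy of the methoxy member, -48.5 kcal/mol as that of the methyl member; the difference comes to 4.1 kcal/mol, and the lower value belongs to the methyl member.

The methoxy member has a reaction energy of -27.2 kcal/mol in free energy, the methyl member one of -30.0 kcal/mol; the two differ by 2.8 kcal/mol, with the methyl member the lower.

Run the methyl member's reaction forwards and the methoxy member's backwards, on paper: the energy of that exchange is the methyl member's reaction energy less the methoxy member's.

Between electronic energy and free energy the shifts in reaction energy are +17.2 kcal/mol for the methoxy member, +18.5 kcal/mol for the methyl member; the difference reads -4.1 kcal/mol in electronic energy and -2.8 kcal/mol in free energy and so changes by 1.3 kcal/mol.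

Within the class (865 counted pairs from 961 reactions), 0.5 kcal/mol is the median size of a difference's change, 17.2 kcal/mol that of a reaction energy's shift; in eight pairs out of ten the change is 1.0 kcal/mol or less; for the 624 pairs that can be ranked in electronic energy, the ranking in free energy is the same in 553, reversed in none and too close to call in 71; this pair is part of that count.

If the pair is a new one of this class, the difference in electronic energy is kept as the estimate in free energy, with 1.0 kcal/mol either way covering eight cases out of ten; the ranking is kept in 553 of 624 ranked pairs; the 0.5 kcal/mol of a difference compares with 17.2 kcal/mol for a reaction energy on its own: at least double; what is measured is the change of the kind of energy, not the error of the harmonic treatment.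

Carried over unchanged, this pair's difference would be off by 1.3 kcal/mol, outside the 1.0 kcal/mol allowed; and the methyl member keeps the lower reaction energy from electronic energy to free energy.

How often such an estimate holds was counted on some computed cases of the class; for further cases it may hold less often.

B3LYP-D3(BJ)/def2-SVP puts the electronic reaction energies too high: on the same geometries ωB97M-V/def2-TZVP gives -52.8 kcal/mol for the methoxy member and -56.2 kcal/mol for the methyl member.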